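`C[S:4]CC1CCC1.C[CH:1](C)[Cl:3]`

The sulfur atom S4 in `C[S:4]CC1CCC1` carries two carbon groups: a methyl group and a methylene group. That methylene group is attached to a ring of four carbon atoms, and the ring bears no further substituent. S4 has no formal charge as drawn. The partner is `C[CH:1](C)[Cl:3]`. Its carbon C1 carries two methyl groups, one hydrogen and the chlorine atom Cl3.

The whole step as drawn is `C[S:4]CC1CCC1.C[CH:1](C)[Cl:3]>>C[S@+:4](CC1CCC1)[CH:1](C)C.[Cl-:3]`. The step drawn here, read from left to right, is a bimolecular alkylation of a sulfide by an alkyl halide to a sulfonium salt.

One bond forms in it, S4-C1, and one breaks, C1-Cl3. On the right-hand side S4 has three carbon neighbours, namely the methyl group, the methylene group and C1, and it bears a positive formal charge. Cl3 stands alone there with a negative formal charge. The two methyl groups and the hydrogen stay on C1, and the ring stays as drawn. Three things remain open, and the drawing settles none of them: where on the path the transition state lies, how high the path reaches, and in what order the two bonds change.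

Two conventions come in here. What follows is electronic energy at B3LYP-D3(BJ)/ma-def2-SVP (with p functions on hydrogen) in a conductor-like polarizable continuum model of acetonitrile wherever nothing else is named, with each barrier counted from the complex of the two partners; the geometries were optimised in that medium too. Bond orders are Wiberg bond orders in the IAO basis and charges are IAO charges. The atoms to watch are C1, S4 and Cl3: the carbon and the two atoms whose bonds to it change. 25% into the stretch of the path in which the bonds change, the electronic energy at B3LYP-D3(BJ)/ma-def2-SVP (with p functions on hydrogen) in a conductor-like polarizable continuum model of acetonitrile stands at 14.1 kcal/mol above the complex of the two partners; S4-C1 is 2.89 Å long (bond order 0.10), C1-Cl3 is 2.30 Å long (0.59).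

Where does the transition state lie? The transition state lies at 45% of the stretch of the path in which the bonds change, and judged by how far the bond changes have come, the transition state is central.

How high does the path reach there? The calculation gives a 17.0 kcal/mol barrier in electronic energy above the complex of the two partners at B3LYP-D3(BJ)/ma-def2-SVP (with p functions on hydrogen) in a conductor-like polarizable continuum model of acetonitrile. Beside it stands a 25.6 kcal/mol barrier in electronic energy above the complex of the two partners at ωB97M-V/def2-TZVP//B3LYP-D3(BJ)/ma-def2-SVP (with p functions on hydrogen) in a conductor-like polarizable continuum model of acetonitrile.

Do S4-C1 and C1-Cl3 change together or one after the other? Along the path C1-Cl3 changes before S4-C1. In figures, C1-Cl3 reaches half of its change at 36% of the stretch of the path in which the bonds change, while S4-C1 reaches half of its change at 60% of that stretch.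

And at the transition state, which of the two has come further? C1-Cl3 is further along than S4-C1 at the transition state.

The bonds to read again are S4-C1 and C1-Cl3. 98% into the stretch of the path in which the bonds change, the electronic energy at B3LYP-D3(BJ)/ma-def2-SVP (with p functions on hydrogen) in a conductor-like polarizable continuum model of acetonitrile stands at 1.4 kcal/mol above the complex of the two partners; S4-C1 is 2.06 Å long (bond order 0.82), C1-Cl3 is 3.09 Å long (0.03). The point at 98% of that stretch is not the path's end: its energy stands 10.0 kcal/mol above the minimum at the product end of the path. The step has a reaction energy in electronic energy between the minima at the two ends of the path at B3LYP-D3(BJ)/ma-def2-SVP (with p functions on hydrogen) in a conductor-like polarizable continuum model of acetonitrile that comes to -8.6 kcal/mol.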